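The ring of atoms in which the bonds change has three members at the saddle point, and the reaction that contains it is drawn as `[H]/N=C\[CH:6]=[CH:7]\[N:2](C)/C(C)=N/[H]>>[H]/N=C\[C@H:6]1[CH-:7][N@@+:2]1(C)/C(C)=N/[H]`. A carbon-nitrogen bond forms and a carbon-carbon double bond becomes a single bond: this pattern the step shares with the other members of its class, steps that start from one molecule, all from a public data set, all recomputed at one level. In the steps of one class the same bonds change and the same ones share an atom; the members have at most 10 non-hydrogen atoms.

The reactant is one open chain. C6 and C7 are the two carbons of its carbon-carbon double bond, and each bears one hydrogen. C6 also carries an imine group: a carbon with one hydrogen, double-bonded to a nitrogen that bears a hydrogen. C7 is bonded to N2. N2 is a neutral nitrogen with three single bonds: one to C7, one to a methyl group, and one to a carbon that carries a methyl group of its own and a double bond to a second nitrogen bearing a hydrogen. That stretch is an amidine group.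

In the step, the new bond N2-C6 forms and C7-C6 drops to a single bond. The product has a three-membered ring of N2, C6 and C7. N2 now bears a formal positive charge, C7 bears one hydrogen and a formal negative charge, and C6 is drawn as a stereocentre. The molecule as a whole is neutral.

In this class one molecule passes through the saddle point; level, geometries and harmonic frequencies: B3LYP-D3(BJ)/def2-SVP, gas phase; both barriers count from the minimum at the reactant end of the path. No vibration is ever at rest; what all of them keep at absolute zero is the zero-point energy, and its change enters the barrier. This step has an electronic barrier of 92.1 kcal/mol; with zero-point energy it stands at 89.5 kcal/mol: a correction of -2.6 kcal/mol. -2.0 kcal/mol is the median correction over 77 of the class's steps, and -2.7 kcal/mol to -1.3 kcal/mol holds four in five of them; the step told here lies inside that range. With 2.0 kcal/mol taken off, the electronic barrier met the barrier with zero-point energy within 0.7 kcal/mol in at least four of five counted steps; the same serves for a further step of the class. For this step the median correction gives 90.1 kcal/mol, the computed barrier 89.5 kcal/mol: a gap of 0.6 kcal/mol, inside the margin.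

How often such an estimate holds was counted on some computed cases of the class; for further cases it may hold less often.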